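A: In `O=[C:9]=[CH:5]/[CH:1]=[C:6](/c1ccc(Br)cc1)[CH:3]=[CH2:4]>>O=[C:9]1[CH2:4][CH:3]=[C:6](c2ccc(Br)cc2)[CH:1]=[CH:5]1` one bond has to be made, C9-C4, and none has to be broken.

B: That leaves the rest of the chain. What do the drawn structures ask of the other bonds?

A: Read them off one at a time. C9-C5 drops to a single bond. C5-C1 rises to a double bond. C1-C6 drops to a single bond. C6-C3 rises to a double bond. C3-C4 drops to a single bond.

B: And which atom carries what?

A: On the left the chain runs C9, C5, C1, C6, C3, C4: six carbons in an open chain, with the oxygen on C9 at one end and a terminal methylene, C4, at the other. C6 bears the bromophenyl group on both sides. The bromine stands on the aryl ring, and no bond of that ring changes.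

B: Does any hydrogen move?

A: Count them. C4 carries two on both sides, C5, C1 and C3 carry one each, and C6 and C9 carry none. So no hydrogen moves.

B: And the ring on the right?

A: The ring in the drawn product has six members and holds a carbonyl group, a methylene group and two double bonds.

B: Then name the step.

A: As drawn, from left to right, this step is a six-electron ring closure of a dienylketene to a cyclohexa-2,4-dienone.

B: Here is what stays open. Does the path pass an intermediate? Where on it does the transition state lie, how high is that point, and how far has the new bond come there?

A: Two conventions come in here. Energies are given in electronic energy at B3LYP-D3(BJ)/def2-SVP in the gas phase, unless something else is named, and a barrier is counted from the minimum at the reactant end of the path. In the same way, by bond order is meant the Wiberg bond order in the IAO basis, by charge the IAO charge.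

B: Take the shape of the path, then.

A: The path runs in one stage.

B: And the transition state?

A: The transition state lies at 39% of the stretch of the path in which the bonds change, and judged by how far the bond changes have come, the transition state is early.

B: What is there to look at in the molecule at that point?

A: Look at the gap between the two chain ends: at 39% of the stretch of the path in which the bonds change the electronic energy at B3LYP-D3(BJ)/def2-SVP in the gas phase is 6.8 kcal/mol above the minimum at the reactant end of the path, with C9-C4 at 2.20 Å (bond order 0.28).

B: How high is the climb at each of the two levels?

A: The profile has a barrier of 6.8 kcal/mol in electronic energy above the minimum at the reactant end of the path at B3LYP-D3(BJ)/def2-SVP in the gas phase. Right beside it the calculation gives a barrier of 10.7 kcal/mol in electronic energy above the minimum at the reactant end of the path at ωB97M-V/def2-TZVP//B3LYP-D3(BJ)/def2-SVP in the gas phase.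

B: Past the saddle point, what is worth reading next?

A: Stay with the new bond and read its distance again: at 77% of the stretch of the path in which the bonds change the electronic energy at B3LYP-D3(BJ)/def2-SVP in the gas phase is 8.4 kcal/mol below the minimum at the reactant end of the path, with C9-C4 at 1.82 Å (bond order 0.77). The point at 77% of that stretch is not the path's end: its energy stands 19.8 kcal/mol above the minimum at the product end of the path. The step has a reaction energy of -28.2 kcal/mol in electronic energy between the minima at the two ends of the path at B3LYP-D3(BJ)/def2-SVP in the gas phase.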